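`[CH2:2]=[NH+:4][CH2-:6].COC[CH:5]=[C:9](C)C`

How do these two molecules become one ring, and what does the calculation say about the way there?

Begin with the bonds that have to be made: C2-C5 and C6-C9, both new, in the reaction `[CH2:2]=[NH+:4][CH2-:6].COC[CH:5]=[C:9](C)C>>COC[C@@H:5]1[CH2:2][NH:4][CH2:6][C:9]1(C)C`. Read the left side atom by atom. In `[CH2:2]=[NH+:4][CH2-:6]`, C2 is a methylene carbon joined by a double bond to N4, which bears the positive charge, and N4 is joined by a single bond to C6, a methylene carbon that bears the negative charge. In `COC[CH:5]=[C:9](C)C`, C5 carries the methoxymethyl group, C9 carries two methyl groups, and the two are joined by a double bond. Nothing is drawn as breaking outright: C2-N4 drops to a single bond, and C5-C9 drops to a single bond. On the right, in `COC[C@@H:5]1[CH2:2][NH:4][CH2:6][C:9]1(C)C`, C2, N4, C6, C9 and C5 make up a ring of five atoms, with the methoxymethyl group still on C5 and both methyl groups still on C9. The two formal charges are gone, and N4 keeps its hydrogen. C2 is bonded to C5 and C6 to C9, so the carbon with the methoxymethyl group is joined to C2 and the carbon with the two methyl groups to C6.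

The step drawn here, read from left to right, is a 1,3-dipolar cycloaddition of an azomethine ylide to an alkene.

The transition state calculated for this step is the exo one, and there the reacting atoms form a ring of five atoms.

Two conventions come next, and then the path. Unless something else is named, an energy here is an electronic energy at B3LYP-D3(BJ)/def2-SVP in the gas phase and a barrier is counted from the complex of the two partners. By bond order is meant the Wiberg bond order in the IAO basis, by charge the IAO charge.

Look now at the distances C2-C5 and C6-C9, the two gaps that must close. Once 1% of the stretch of the path in which the bonds change lies behind, the electronic energy at B3LYP-D3(BJ)/def2-SVP in the gas phase has come to 1.6 kcal/mol above the complex of the two partners; C2-C5 measures 2.87 Å (bond order 0.07), C6-C9 measures 2.84 Å (0.07).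

Where on this stretch does the transition state lie? The transition state lies at 33% of the stretch of the path in which the bonds change.

How high does it stand? The climb comes out as a barrier of 4.0 kcal/mol at B3LYP-D3(BJ)/def2-SVP in the gas phase, in electronic energy, above the complex of the two partners, beside a barrier of 5.1 kcal/mol at ωB97M-V/def2-TZVP//B3LYP-D3(BJ)/def2-SVP in the gas phase, in electronic energy, above the complex of the two partners.

Is that transition state early, central or late? Early or late is judged here by the bond orders: on average the two forming bonds have come 23% of their way at the transition state (early under 40%, late over 60%), which makes it early; the place on the way, in per cent of the stretch, is a second measure.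

The path runs in one stage.

Now return to C2-C5 and C6-C9, the new bonds. Once 76% of the stretch of the path in which the bonds change lies behind, the electronic energy at B3LYP-D3(BJ)/def2-SVP in the gas phase has come to 20.1 kcal/mol below the complex of the two partners; C2-C5 measures 2.07 Å (bond order 0.75), C6-C9 measures 1.88 Å (0.79).

The path goes on beyond the point at 76% of that stretch: the energy there is still 39.0 kcal/mol above the minimum at the product end of the path. The step comes with a -59.1 kcal/mol reaction energy at B3LYP-D3(BJ)/def2-SVP in the gas phase, in electronic energy, between the minima at the two ends of the path. For steps of this kind the more reliable ωB97M-V/def2-TZVP puts the reaction energy about 9 kcal/mol lower than B3LYP-D3(BJ)/def2-SVP does, which would make it about -68 kcal/mol for this step.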